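`C[Se@:6](=[O:3])[CH2:9][CH2:2]c1ccncc1`

A: Selenium Se6 carries a methyl group, the oxygen O3 and the methylene carbon C9. C9 is bonded to C2, which bears H2 and a pyridine ring. As drawn: `C[Se@:6](=[O:3])[CH2:9][CH2:2]c1ccncc1>>C[Se:6][OH:3].c1cc([CH:2]=[CH2:9])ccn1`.

B: Which bonds change?

A: H2-O3 forms, H2-C2 breaks and C9-Se6 breaks, and C2-C9 rises to a double bond while Se6-O3 drops to a single bond.

A: As drawn, from left to right, this step is a selenoxide syn elimination.

B: What would one expect from the structures alone?

A: The forecaster pictured O3 reaching over to H2 in one cyclic transition state. The forecaster reasoned that negative character at C2 would spread into the pyridine ring, and that the ring nitrogen would make H2 more acidic. It judged that the primary carbon C9 would reach the cyclic geometry easily. It expected a barrier somewhat below that of a simple dialkyl selenoxide.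

B: And the energy of the whole step?

A: The forecaster reasoned that the new oxygen-hydrogen and carbon-carbon pi bonds would outweigh the lost carbon-selenium and carbon-hydrogen bonds. It thought that conjugation of the new alkene with the ring would help as well. It expected a downhill step in electronic energy.

B: How high is the barrier, then?

A: The level is ωB97M-V/def2-TZVP//B3LYP-D3(BJ)/def2-SVP in the gas phase and the energies are given in electronic energy, unless something else is named; a barrier is counted from the reactant at its lowest located minimum. On that footing the calculation finds a 23.3 kcal/mol barrier in electronic energy above the reactant at its lowest located minimum at ωB97M-V/def2-TZVP//B3LYP-D3(BJ)/def2-SVP in the gas phase. The blind forecast of 16.0 kcal/mol for the barrier in electronic energy above the reactant at its lowest located minimum at ωB97M-V/def2-TZVP//B3LYP-D3(BJ)/def2-SVP in the gas phase was 7.3 kcal/mol too low.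

B: What happens to that number in other kinds of energy?

A: Zero-point energy is the vibrational energy that a molecule keeps even at absolute zero. With zero-point energy the calculation has a 19.6 kcal/mol barrier in electronic energy with zero-point energy above the reactant at its lowest located minimum at ωB97M-V/def2-TZVP//B3LYP-D3(BJ)/def2-SVP in the gas phase. Enthalpy brings a 19.5 kcal/mol barrier in enthalpy above the reactant at its lowest located minimum at ωB97M-V/def2-TZVP//B3LYP-D3(BJ)/def2-SVP in the gas phase.

B: And free energy?

A: Here we have a 19.5 kcal/mol barrier in free energy (harmonic, 1 atm) above the reactant at its lowest located minimum at ωB97M-V/def2-TZVP//B3LYP-D3(BJ)/def2-SVP in the gas phase. Going from electronic energy to free energy (harmonic, 1 atm) at B3LYP-D3(BJ)/def2-SVP in the gas phase lowers the barrier, counted from the reactant at its lowest located minimum, by 3.8 kcal/mol. The other standard state gives a 19.5 kcal/mol barrier in free energy (harmonic, 1 M) above the reactant at its lowest located minimum at ωB97M-V/def2-TZVP//B3LYP-D3(BJ)/def2-SVP in the gas phase.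

B: Does the treatment of the low modes matter?

A: That treatment gives a 19.7 kcal/mol barrier in free energy (low modes after Grimme, 1 atm) above the reactant at its lowest located minimum at ωB97M-V/def2-TZVP//B3LYP-D3(BJ)/def2-SVP in the gas phase. Its counterpart for the other standard state is a 19.7 kcal/mol barrier in free energy (low modes after Grimme, 1 M) above the reactant at its lowest located minimum at ωB97M-V/def2-TZVP//B3LYP-D3(BJ)/def2-SVP in the gas phase.

B: From where else can the count start?

A: The minimum at the reactant end of the path is a starting point of its own, and from there the calculation has a 23.3 kcal/mol barrier in electronic energy above the minimum at the reactant end of the path at ωB97M-V/def2-TZVP//B3LYP-D3(BJ)/def2-SVP in the gas phase.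

B: Where does the step lead?

A: The path has a -3.1 kcal/mol reaction energy in electronic energy between the minima at the two ends of the path at ωB97M-V/def2-TZVP//B3LYP-D3(BJ)/def2-SVP in the gas phase. Its two ends also show a -6.0 kcal/mol reaction energy in electronic energy between the minima at the two ends of the path at B3LYP-D3(BJ)/def2-SVP in the gas phase. The separate molecules show a 1.9 kcal/mol reaction energy in electronic energy between the separate, relaxed molecules of the two sides at ωB97M-V/def2-TZVP//B3LYP-D3(BJ)/def2-SVP in the gas phase. The blind forecast of -10.0 kcal/mol for the reaction energy in electronic energy between the separate, relaxed molecules of the two sides at ωB97M-V/def2-TZVP//B3LYP-D3(BJ)/def2-SVP in the gas phase was 11.9 kcal/mol too low.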